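In `C[CH:6]=[N+:1]=[N-:5].C[C:9]#[C:8]Cc1ccccc1>>C[C@H:6]1[N:1]=[N:5][C:8](Cc2ccccc2)=[C:9]1C`, a methyl group and one hydrogen sit on C6, the carbon end of the diazo compound, which is bonded to N1 and through it to the terminal N5. On the alkyne, C9 carries a methyl group and C8 carries a benzyl group, and neither alkyne carbon bears a hydrogen. The new bonds join C6 to C9 and N5 to C8. C6-N1 drops to a single bond, and the carbon-carbon triple bond becomes a double bond. The product is a five-membered ring with a nitrogen-nitrogen double bond, a carbon-carbon double bond and one tetrahedral ring carbon.

The step drawn here, read from left to right, is a 1,3-dipolar cycloaddition of a diazo compound to an alkyne.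

The forecaster reasoned that the alkyne offered little electronic pull. Neither the methyl group nor the benzyl group would lower its empty orbital, and the frontier-orbital gap should stay ordinary. The forecaster expected the methyl group on C6 to raise the occupied orbital of the diazo compound a little. The forecaster argued that both forming bonds would involve at least one substituted atom, at some cost. It also expected the alkyne to bend at both ends on the way to the saddle point. The forecaster concluded that the barrier should lie somewhat above what an electron-poor alkyne would give.

The forecaster reasoned that two strong new sigma bonds would repay the loss of a carbon-carbon pi bond and of the cumulated bonding of the diazo compound. The forecaster thought that the ring with its two double bonds would cost little. A tetrahedral C6 would rule out an aromatic product, and the release of energy should stay short of what such a product would give.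

Any figure for the climb needs its convention: unless something else is named, an energy here is an electronic energy at ωB97M-V/def2-TZVP on geometries from B3LYP-D3(BJ)/def2-SVP in the gas phase and a barrier is counted from the separated molecules. The calculation arrives at a 16.2 kcal/mol barrier in electronic energy above the separated molecules at ωB97M-V/def2-TZVP//B3LYP-D3(BJ)/def2-SVP in the gas phase. The blind forecast of 17.0 kcal/mol for the barrier in electronic energy above the separated molecules at ωB97M-V/def2-TZVP//B3LYP-D3(BJ)/def2-SVP in the gas phase proved 0.8 kcal/mol too high, which counts as a hit.

That count starts from molecules at infinite separation. The partners also form a complex, and the climb from it comes to a 20.2 kcal/mol barrier in electronic energy above the complex of the two partners at ωB97M-V/def2-TZVP//B3LYP-D3(BJ)/def2-SVP in the gas phase. For the distance between the two zeros, counted from the complex of the two partners the barrier in electronic energy at B3LYP-D3(BJ)/def2-SVP in the gas phase is 5.3 kcal/mol higher than counted from the separated molecules. One caution: in a basis of this size each partner borrows the other's basis functions once the two are close, which lowers the complex and the transition state by a few kcal/mol against the separated molecules (basis-set superposition).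

The second choice behind the number is the level of theory, with the structures left as they are. One set of structures, the saddle point and the minima on both sides as optimised at B3LYP-D3(BJ)/def2-SVP, gives a barrier in electronic energy above the separated molecules in the gas phase of 13.1 kcal/mol at B3LYP-D3(BJ)/def2-SVP, 19.1 kcal/mol at B3LYP/6-31G(d), 18.0 kcal/mol at M06-2X/def2-TZVP, 18.4 kcal/mol at ωB97X-D/def2-TZVP and 16.2 kcal/mol at ωB97M-V/def2-TZVP. Each shift below is taken against the level of the geometries. From B3LYP-D3(BJ)/def2-SVP to B3LYP/6-31G(d)//B3LYP-D3(BJ)/def2-SVP the barrier, counted from the separated molecules, rises by 6.0 kcal/mol; both barriers are in electronic energy in the gas phase. From B3LYP-D3(BJ)/def2-SVP to M06-2X/def2-TZVP//B3LYP-D3(BJ)/def2-SVP the barrier, counted from the separated molecules, rises by 4.9 kcal/mol; both barriers are in electronic energy in the gas phase. From B3LYP-D3(BJ)/def2-SVP to ωB97X-D/def2-TZVP//B3LYP-D3(BJ)/def2-SVP the barrier, counted from the separated molecules, rises by 5.3 kcal/mol; both barriers are in electronic energy in the gas phase.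

What remains is where the step leads. The path ends with a -55.4 kcal/mol reaction energy in electronic energy between the minima at the two ends of the path at ωB97M-V/def2-TZVP//B3LYP-D3(BJ)/def2-SVP in the gas phase. The geometries' own level has a -51.1 kcal/mol reaction energy in electronic energy between the minima at the two ends of the path at B3LYP-D3(BJ)/def2-SVP in the gas phase. The step carries a -59.6 kcal/mol reaction energy in electronic energy between the separate, relaxed molecules of the two sides at ωB97M-V/def2-TZVP//B3LYP-D3(BJ)/def2-SVP in the gas phase. The blind forecast of -42.0 kcal/mol for the reaction energy in electronic energy between the separate, relaxed molecules of the two sides at ωB97M-V/def2-TZVP//B3LYP-D3(BJ)/def2-SVP in the gas phase proved 17.6 kcal/mol too high.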